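Colleagues, the forecaster's first thought on seeing this drawing concerns the ring that bears the chlorine: `CCOc1ccc(Cc2nc3cc([S@@+]([O-])CC)[c:1]([Cl:8])cc3n2CC2CCOCC2)cc1.c1[n-:9]ncc1>>CCOc1ccc(Cc2nc3cc([S@@+]([O-])CC)[c:1](-[n:9]4cccn4)cc3n2CC2CCOCC2)cc1.[Cl-:8]`.

In kind, the step is an attack of an anion on a halogen-bearing aromatic carbon.

The forecaster thought that ring only moderately activated. It reasoned that the neighbouring sulfinyl group would stabilise negative charge, and it expected the fused imidazole ring to add some further delocalisation. The forecaster judged that a ring without a nitro-type acceptor and with a good leaving group should give no stable addition intermediate. It pictured a single concerted displacement through a transition state close to a distorted adduct. The forecaster expected the negative charge to be shared among the incoming azole, the ring, the sulfinyl group and the departing chlorine.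

Now to the height of the barrier. The forecaster thought the pyrazolide would be a mediocre nucleophile as a soft delocalised anion. It reasoned that the associated partners would be well stabilised in the gas phase, and it reasoned that this stabilisation would be lost at the attack geometry. That loss should raise the barrier, in the forecaster's view.

Then the geometry. The forecaster expected C1-N9 to be largely formed at the transition state, and it expected C1-Cl8 to be stretched with chloride leaving in the same motion.

We read the drawing ourselves before we ask for numbers. On the left of the arrow C1 carries Cl8, and on the right it carries N9 of the pyrazole ring. So C1-N9 forms and C1-Cl8 breaks, and chloride is the second product.

The source of both energies and geometries is OrbMol v2 (a neural network potential). Throughout, gas-phase free energy (298 K, 1 atm, low modes after Grimme) is meant, measured from the partners' complex.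

How high is the climb, then? For the step on our board the calculation shows a barrier that comes to 25.3 kcal/mol. The blind forecast of 20.0 kcal/mol for the barrier ended up 5.3 kcal/mol too low. The balance of the whole step is a -33.3 kcal/mol reaction energy from start to end of the path, where the products stay together as one complex. The start is one located arrangement of the partners, in one conformer, which need not be the lowest.

How far have the two bonds changed at the saddle point? GFN2-xTB yielded the Wiberg bond orders and the charges. The computed structure has C1-N9 with a bond order of 0.48 at the transition state, beside C1-Cl8 with a bond order of 0.87. On the charges, the pyrazolide has given up electron density at the transition state, and the substrate has taken up electron density at the saddle point.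

Next we take the lengths, and we begin with the bond that breaks. The substrate carries C1-Cl8 of length 1.75 Å in the path's first minimum. The saddle point has a C1-Cl8 distance of 1.82 Å at the saddle point. The guess of 2.12 Å for C1-Cl8 lay 0.30 Å too long.

Last comes the bond that forms. The product has C1-N9 measuring 1.42 Å at the product end, and the saddle point has C1-N9 measuring 1.84 Å at the saddle point. The forecast of 1.87 Å for C1-N9 came out 0.03 Å too long. The potential imitates ωB97M-V in def2-TZVPD. A shift fitted to DFT on similar steps lowered the energy of the saddle point by three tenths of a kcal/mol.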